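The groups on the reacting atoms can be read straight off the drawing: `C[C:2](=O)[O:5]/[C:3](C)=[N:4]/c1ccc(C#N)cc1>>C[C:2](=O)[N:4](c1ccc(C#N)cc1)[C:3](C)=[O:5]`. On the left side, C2 is the carbonyl carbon of an acetyl group and is bonded to O5. O5 links it to C3, which carries a methyl group and a double bond to N4. N4 carries a benzene ring with a cyano group in the para position. On the right side, N4 holds the acetyl group, the ring and C3, and C3 carries its methyl group and O5 as a carbonyl oxygen.

As drawn, from left to right, this step is a Mumm rearrangement.

The acetyl group moves from O5 to N4. N4-C2 forms and O5-C2 breaks, while C3-O5 rises to a double bond and C3-N4 drops to a single bond.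

From these structures, the forecaster pictured a tight transition state with C2 close to tetrahedral. The forecaster reasoned that the cyano group would pull electron density out of N4 and make it a weaker nucleophile. Both features should add to the cost of the barrier. The forecaster also expected the step to run downhill, because the two carbonyl groups and the ring should share the nitrogen lone pair in the imide.

How high is the saddle point, then? Energies are given in electronic energy at ωB97M-V/def2-TZVP//B3LYP-D3(BJ)/def2-SVP in the gas phase, unless something else is named, and a barrier is counted from the reactant at its lowest located minimum. The calculation finds a 21.4 kcal/mol barrier in electronic energy above the reactant at its lowest located minimum at ωB97M-V/def2-TZVP//B3LYP-D3(BJ)/def2-SVP in the gas phase. The blind forecast of 30.0 kcal/mol for the barrier in electronic energy above the reactant at its lowest located minimum at ωB97M-V/def2-TZVP//B3LYP-D3(BJ)/def2-SVP in the gas phase was 8.6 kcal/mol too high.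

That figure is bare electronic energy, and a working chemist will want the other kinds beside it. The first correction brings in zero-point energy, with a 20.8 kcal/mol barrier in electronic energy with zero-point energy above the reactant at its lowest located minimum at ωB97M-V/def2-TZVP//B3LYP-D3(BJ)/def2-SVP in the gas phase. The enthalpy of activation is the heat content of the saddle point minus that of the reactant, at constant pressure. Enthalpy comes next, as a 20.4 kcal/mol barrier in enthalpy above the reactant at its lowest located minimum at ωB97M-V/def2-TZVP//B3LYP-D3(BJ)/def2-SVP in the gas phase. Turning to free energy, the harmonic treatment yields a 22.2 kcal/mol barrier in free energy (harmonic, 1 atm) above the reactant at its lowest located minimum at ωB97M-V/def2-TZVP//B3LYP-D3(BJ)/def2-SVP in the gas phase. Treatment of the low modes then gives a 21.5 kcal/mol barrier in free energy (low modes after Grimme, 1 atm) above the reactant at its lowest located minimum at ωB97M-V/def2-TZVP//B3LYP-D3(BJ)/def2-SVP in the gas phase. Changing the standard state leaves us with a 22.2 kcal/mol barrier in free energy (harmonic, 1 M) above the reactant at its lowest located minimum at ωB97M-V/def2-TZVP//B3LYP-D3(BJ)/def2-SVP in the gas phase, and with a 21.5 kcal/mol barrier in free energy (low modes after Grimme, 1 M) above the reactant at its lowest located minimum at ωB97M-V/def2-TZVP//B3LYP-D3(BJ)/def2-SVP in the gas phase.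

Where does the count start? So far every figure has stood on the reactant at its lowest located minimum. The minimum at the reactant end of the path is a starting point of its own, and from there the calculation has a 19.1 kcal/mol barrier in electronic energy above the minimum at the reactant end of the path at ωB97M-V/def2-TZVP//B3LYP-D3(BJ)/def2-SVP in the gas phase.

Now for where the step leads. The path ends with a -12.5 kcal/mol reaction energy in electronic energy between the minima at the two ends of the path at ωB97M-V/def2-TZVP//B3LYP-D3(BJ)/def2-SVP in the gas phase. The geometry method gives a -14.2 kcal/mol reaction energy in electronic energy between the minima at the two ends of the path at B3LYP-D3(BJ)/def2-SVP in the gas phase. The relaxed molecules show a -10.2 kcal/mol reaction energy in electronic energy between the separate, relaxed molecules of the two sides at ωB97M-V/def2-TZVP//B3LYP-D3(BJ)/def2-SVP in the gas phase. The blind forecast of -14.0 kcal/mol for the reaction energy in electronic energy between the separate, relaxed molecules of the two sides at ωB97M-V/def2-TZVP//B3LYP-D3(BJ)/def2-SVP in the gas phase was 3.8 kcal/mol too low.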